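`FC(F)(F)[C:5]#[N+:8][O-:2].C[C:6](c1ncco1)=[O:3]`

What does replacing the hydrogen on C5 by a trifluoromethyl group do to the barrier and to the transition state in the reaction of a nitrile oxide with a ketone?

Both reactions start from the same ketone, `C[C:6](=[O:3])c1ncco1`, whose carbonyl carbon C6 carries a methyl group and a five-membered ring with one nitrogen and one oxygen. Both partners also share the same chain of three atoms, C5, N8 and O2, with a positive formal charge on N8 and a negative one on O2. The trifluoromethyl member is drawn as `FC(F)(F)[C:5]#[N+:8][O-:2].C[C:6](c1ncco1)=[O:3]>>C[C@:6]1(c2ncco2)[O:2][N:8]=[C:5](C(F)(F)F)[O:3]1`, and the hydrogen member as `[CH:5]#[N+:8][O-:2].C[C:6](c1ncco1)=[O:3]>>C[C@:6]1(c2ncco2)[O:2][N:8]=[CH:5][O:3]1`. In each reaction two bonds form, C5-O3 and O2-C6, while O3-C6 drops to a single bond and C5-N8 drops from a triple to a double bond. The product ring holds five atoms: C6, O2, N8, C5 and O3.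

The group that varies stands on C5, directly on an atom that gains a bond. O2 lies at the other end of the chain. Two questions open here. How far does the barrier move? And which of the two forming bonds differs between the transition states, the one at the carbon bearing the group or the one at the other end of the chain?

Turning to the energies, unless something else is named, an energy here is an electronic energy at ωB97M-V/def2-TZVP on geometries from B3LYP-D3(BJ)/def2-SVP in the gas phase, and a barrier is counted from the separated molecules. In the calculation, going from the hydrogen member to the trifluoromethyl member lowers the barrier in electronic energy above the separated molecules at ωB97M-V/def2-TZVP//B3LYP-D3(BJ)/def2-SVP in the gas phase by 1.2 kcal/mol, from 15.8 kcal/mol to 14.6 kcal/mol.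

Now the two transition states, where the reacting atoms form a ring of five atoms. C5 bears the group, and the bond to ask about next is C5-O3, with O2-C6 beside it. In the optimised geometries, O2-C6 at the transition state of the hydrogen member, 2.27 Å, is longer than C5-O3, 1.89 Å, and O2-C6 at the transition state of the trifluoromethyl member, 2.40 Å, is longer than C5-O3, 1.86 Å. For the progress of the forming bonds, by bond order is meant the Wiberg bond order in the IAO basis, at B3LYP-D3(BJ)/def2-SVP. Across the pair, the two members are about the same in the C5-O3 distance and the mean share of their change in bond order that the two forming bonds have made, all at the transition state.

The other forming bond joins O2 to the ketone carbon C6. Set side by side, O2-C6 at the transition state of the trifluoromethyl member, 2.40 Å, is longer than that bond at the transition state of the hydrogen member, 2.27 Å. How evenly do the two forming bonds change? Here the calculation has the synchronicity at the transition state of the hydrogen member, 0.84, is larger than that at the transition state of the trifluoromethyl member, 0.74. And where on the path do the saddle points stand? Computed, the transition state is early in both members.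

The step ends in the five-membered ring, and the reaction energy in electronic energy between the separate, relaxed molecules of the two sides at ωB97M-V/def2-TZVP//B3LYP-D3(BJ)/def2-SVP in the gas phase for the hydrogen member, -35.8 kcal/mol, is higher than that for the trifluoromethyl member, -39.5 kcal/mol. A second pair of barriers belongs beside the first: the barrier in electronic energy above the separated molecules at B3LYP-D3(BJ)/def2-SVP in the gas phase for the trifluoromethyl member, 10.9 kcal/mol, is lower than that for the hydrogen member, 12.6 kcal/mol.

Does the O2-C6 distance at the transition state go along with the barrier in this pair?

In this pair the lower barrier in electronic energy above the separated molecules at ωB97M-V/def2-TZVP//B3LYP-D3(BJ)/def2-SVP in the gas phase goes with the longer O2-C6 distance at the transition state.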